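In the azide `COc1ccc([N:8]=[N+:5]=[N-:2])cc1`, N8 carries a benzene ring, and a methoxy group stands para to N8 on that ring. N5 bears the formal positive charge of the chain and N2 the formal negative charge. In the nitrile `FC(F)(F)[C:7]#[N:3]`, C7 bears the trifluoromethyl group and N3 is the terminal atom of the triple bond. The product `COc1ccc(-[n:8]2[n:5][n:2][n:3][c:7]2C(F)(F)F)cc1` contains a five-membered ring of four nitrogen atoms and one carbon atom. The step drawn here, read from left to right, is a 1,3-dipolar cycloaddition of an organic azide to a nitrile. Two bonds form, N8-C7 and N2-N3: one joins an end of the azide chain to the nitrile carbon, and the other joins the opposite end to the nitrile nitrogen. In the product, N8 still carries the benzene ring and C7 still carries the trifluoromethyl group, so the two substituents stand on neighbouring ring atoms.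

How high is the saddle point between these two ends? And what becomes of that height when the bare electronic energy gives way, term by term, to enthalpy and free energy?

A number needs a convention: unless something else is named, an energy here is an electronic energy at ωB97M-V/def2-TZVP on geometries from B3LYP-D3(BJ)/def2-SVP in the gas phase, and a barrier is counted from the separated molecules. On this footing the saddle point presents a 19.1 kcal/mol barrier in electronic energy above the separated molecules at ωB97M-V/def2-TZVP//B3LYP-D3(BJ)/def2-SVP in the gas phase. The next kind of energy includes the vibrational zero-point term, and with it the step has a 19.9 kcal/mol barrier in electronic energy with zero-point energy above the separated molecules at ωB97M-V/def2-TZVP//B3LYP-D3(BJ)/def2-SVP in the gas phase. Going from electronic energy to electronic energy with zero-point energy at B3LYP-D3(BJ)/def2-SVP in the gas phase moves the barrier, counted from the separated molecules, by 0.8 kcal/mol, which counts as about the same.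

The enthalpy of activation is the enthalpy of the transition state minus that of the reactants, the heat that must be supplied at constant pressure to reach the saddle point. For this step the calculation places a 19.5 kcal/mol barrier in enthalpy above the separated molecules at ωB97M-V/def2-TZVP//B3LYP-D3(BJ)/def2-SVP in the gas phase. Going from electronic energy to enthalpy at B3LYP-D3(BJ)/def2-SVP in the gas phase moves the barrier, counted from the separated molecules, by 0.4 kcal/mol, which counts as about the same.

Free energy follows, in its harmonic form. Here the step shows a 32.0 kcal/mol barrier in free energy (harmonic, 1 atm) above the separated molecules at ωB97M-V/def2-TZVP//B3LYP-D3(BJ)/def2-SVP in the gas phase. Going from electronic energy to free energy (harmonic, 1 atm) at B3LYP-D3(BJ)/def2-SVP in the gas phase raises the barrier, counted from the separated molecules, by 12.9 kcal/mol. The treatment of the low modes is the next choice, and the scheme after Grimme leads to a 33.2 kcal/mol barrier in free energy (low modes after Grimme, 1 atm) above the separated molecules at ωB97M-V/def2-TZVP//B3LYP-D3(BJ)/def2-SVP in the gas phase.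

The last choice is the standard state. With the harmonic treatment, the change of standard state brings a 30.1 kcal/mol barrier in free energy (harmonic, 1 M) above the separated molecules at ωB97M-V/def2-TZVP//B3LYP-D3(BJ)/def2-SVP in the gas phase. With the low modes after Grimme, the same change brings a 31.3 kcal/mol barrier in free energy (low modes after Grimme, 1 M) above the separated molecules at ωB97M-V/def2-TZVP//B3LYP-D3(BJ)/def2-SVP in the gas phase.

Where does the step lead? The step has a reaction energy in electronic energy between the minima at the two ends of the path at ωB97M-V/def2-TZVP//B3LYP-D3(BJ)/def2-SVP in the gas phase that comes to -33.4 kcal/mol. The path has a reaction energy in electronic energy between the minima at the two ends of the path at B3LYP-D3(BJ)/def2-SVP in the gas phase that comes to -29.7 kcal/mol.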